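How high is the barrier of the step `C[N+:4](C)([C@@H:2](c1ccc(Br)cc1)[CH:9]=[CH2:6])[O-:5]>>C[N:4](C)[O:5][CH2:6]/[CH:9]=[CH:2]/c1ccc(Br)cc1`, and what does its transition state look like?

On seeing the structures, the forecaster reasoned that a dipolar amine oxide would give way to a neutral product with a strong new carbon-oxygen bond. It reasoned that the new double bond should also gain conjugation with the bromophenyl ring. The forecaster concluded that the step would therefore be strongly favourable. It inferred that such a driving force should make the transition state early, with the changing bonds still long. The forecaster argued that the aryl group on C2 would matter for the height of the barrier. It reasoned that a benzylic carbon should comfortably carry the loosening of its bond to N4. That help was expected to bring the barrier down relative to a simple alkyl case. The forecaster pictured C2-N4 and C6-O5 as two long partial bonds of nearly equal length.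

Now the structures as drawn. In the reactant, N4 carries two methyl groups and a formal positive charge. It is bonded to O5, which has a formal negative charge, and to C2. C2 bears the bromophenyl ring and a vinyl group, whose inner carbon is C9 and whose end carbon is C6. In the product, N4 is neutral and remains bonded to O5, and O5 is bonded to C6. The double bond of the product lies between C9 and C2, next to the ring. So C6-O5 forms and C2-N4 breaks, while C6-C9 drops to a single bond and C9-C2 rises to a double bond. The atoms O5, N4, C2, C9 and C6 form the chain that carries the whole change.

As drawn, from left to right, this step is a [2,3]-Meisenheimer rearrangement of an allylic amine oxide.

The answer starts with the geometry of the saddle point, and C2-N4 is the bond to look at now. The optimised structures have C2-N4 measuring 1.61 Å at the reactant end of the path and C2-N4 measuring 1.99 Å at the transition state. The forecast of 2.15 Å for C2-N4 was 0.16 Å too long. Turning to the carbon-oxygen contact, the saddle point has C6-O5 measuring 2.67 Å. The forecast of 2.15 Å for C6-O5 was 0.52 Å too short. The path ends with C6-O5 measuring 1.42 Å at the product end of the path.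

Distances alone leave open how much bonding has changed, so the electrons are the next thing to ask about. By bond order is meant the Wiberg bond order in the IAO basis, by charge the IAO charge, at B3LYP-D3(BJ)/def2-SVP. The two bonds that form and break appear in the saddle point with a C2-N4 bond order of 0.47 at the transition state and a C6-O5 bond order of 0.11. Along the three carbons of the allyl unit, the same structure has a C6-C9 bond order of 1.80 and a C9-C2 bond order of 1.17. Set against the two ends of the path, C2-N4 stands at 41% of its change in bond order, and C6-O5 stands at 9% of its change in bond order. On average the two forming and breaking bonds stand at 25% of their change in bond order, and the calculation adds a synchronicity of 0.35 at the transition state. The blind forecast that the transition state would be early holds: this is an early transition state. C2-N4 is further along than C6-O5 at the transition state.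

The motion across the saddle point tells the same two bonds apart. The optimised structure has a single imaginary frequency of 93i cm-1. Of the stretching of the two forming and breaking bonds in the imaginary mode, C2-N4 makes up 80%. On the oxygen that makes the new bond, the calculation has O5 with a charge of -0.68 e at the reactant end of the path and O5 with a charge of -0.53 e at the transition state.

That leaves the energies, the second part of the question. Unless something else is named, an energy here is an electronic energy at ωB97M-V/def2-TZVP on geometries from B3LYP-D3(BJ)/def2-SVP in the gas phase, and a barrier is counted from the minimum at the reactant end of the path. For the step as a whole, the calculation gives a reaction energy of -18.6 kcal/mol in electronic energy between the minima at the two ends of the path at ωB97M-V/def2-TZVP//B3LYP-D3(BJ)/def2-SVP in the gas phase. As for the height of the climb, with the saddle point and the minima on both sides kept as optimised at B3LYP-D3(BJ)/def2-SVP, the barrier in electronic energy above the minimum at the reactant end of the path in the gas phase comes to 2.2 kcal/mol at B3LYP-D3(BJ)/def2-SVP, 10.2 kcal/mol at M06-2X/6-31G(d), 4.3 kcal/mol at PBE0-D3(BJ)/def2-SVP, 7.3 kcal/mol at ωB97X-D/def2-SVP and 11.0 kcal/mol at ωB97M-V/def2-TZVP. The blind forecast of 22.0 kcal/mol for the barrier in electronic energy above the minimum at the reactant end of the path at ωB97M-V/def2-TZVP//B3LYP-D3(BJ)/def2-SVP in the gas phase was 11.0 kcal/mol too high.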